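Question: how high is the barrier for the ring closure of `C=CC(=C)Br` with `C=CC(=O)OCC#N`, and what does that figure depend on?

Read the drawn structures. In `Br[C:1]([CH:2]=[CH2:7])=[CH2:8]` the bromine sits on C1, an inner carbon of the four-carbon chain C8, C1, C2, C7; both ends, C8 and C7, are plain methylene groups. In `N#CCOC(=O)[CH:6]=[CH2:9]` the ester group sits on C6, its oxygen carries a cyanomethyl group, and C9 is the free methylene end. The bonds C7-C9 and C8-C6 form. C2-C1 rises to a double bond, while C7-C2, C1-C8 and C9-C6 each drop to a single bond. The reacting atoms form a ring of six atoms at the transition state, which is endo, with the ester carbonyl group s-cis to the reacting C9-C6 double bond. The product is `N#CCOC(=O)[C@@H]1CCC=C(Br)C1`.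

The forecaster reasoned that the ester group withdraws density from the alkene and should ease the climb relative to an unactivated alkene. It thought that bromine on the chain would perturb the system only weakly, and that the distant cyanomethyl group would help marginally. For the reaction energy the forecaster argued that exchanging two pi bonds for two sigma bonds should release much energy, and it expected some loss of conjugation in both partners to take a little back.

A convention comes before any value: energies are given in electronic energy at ωB97M-V/def2-TZVP//B3LYP-D3(BJ)/def2-SVP in the gas phase, unless something else is named, and a barrier is counted from the separated molecules. With that convention the saddle point has a barrier in electronic energy above the separated molecules at ωB97M-V/def2-TZVP//B3LYP-D3(BJ)/def2-SVP in the gas phase that comes to 15.9 kcal/mol. The blind forecast of 17.0 kcal/mol for the barrier in electronic energy above the separated molecules at ωB97M-V/def2-TZVP//B3LYP-D3(BJ)/def2-SVP in the gas phase was 1.1 kcal/mol too high, which counts as a hit. The product side belongs to a reaction energy in electronic energy between the separate, relaxed molecules of the two sides at ωB97M-V/def2-TZVP//B3LYP-D3(BJ)/def2-SVP in the gas phase that comes to -48.1 kcal/mol. On the energy of the whole step, the blind forecast of -39.0 kcal/mol for the reaction energy in electronic energy between the separate, relaxed molecules of the two sides at ωB97M-V/def2-TZVP//B3LYP-D3(BJ)/def2-SVP in the gas phase was 9.1 kcal/mol too high.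

Now the starting point of the count. The two partners can meet in a complex on the way to the saddle point, and with that zero the calculation finds a barrier in electronic energy above the complex of the two partners at ωB97M-V/def2-TZVP//B3LYP-D3(BJ)/def2-SVP in the gas phase that comes to 19.7 kcal/mol. At the level of the geometries, counted from the complex of the two partners the barrier in electronic energy at B3LYP-D3(BJ)/def2-SVP in the gas phase is 5.8 kcal/mol higher than counted from the separated molecules. The depth of the complex is no sharp number here: in a double-zeta basis close partners borrow each other's basis functions, and that lowers both the complex and the transition state by a few kcal/mol against the separated molecules.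

Next the level of theory, with nothing else altered: keeping the structures of the saddle point and of the minima on both sides as B3LYP-D3(BJ)/def2-SVP gave them, the barrier in electronic energy above the separated molecules in the gas phase is 8.2 kcal/mol at B3LYP-D3(BJ)/def2-SVP, 19.4 kcal/mol at B3LYP/6-31G(d), 12.7 kcal/mol at B3LYP-D3(BJ)/def2-TZVP, 15.2 kcal/mol at M06-2X/def2-TZVP and 15.9 kcal/mol at ωB97M-V/def2-TZVP. Against the geometry's own level the shifts are as follows. In electronic energy in the gas phase, the change from B3LYP-D3(BJ)/def2-SVP to B3LYP-D3(BJ)/def2-TZVP//B3LYP-D3(BJ)/def2-SVP raises the barrier, counted from the separated molecules, by 4.5 kcal/mol. In electronic energy in the gas phase, the change from B3LYP-D3(BJ)/def2-SVP to M06-2X/def2-TZVP//B3LYP-D3(BJ)/def2-SVP raises the barrier, counted from the separated molecules, by 7.0 kcal/mol. In electronic energy in the gas phase, the change from B3LYP-D3(BJ)/def2-SVP to B3LYP/6-31G(d)//B3LYP-D3(BJ)/def2-SVP raises the barrier, counted from the separated molecules, by 11.1 kcal/mol.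

The medium remains. For toluene, going from the gas phase to the SMD (solvation model based on density) continuum model of toluene at B3LYP-D3(BJ)/def2-SVP, in electronic energy, moves the barrier, counted from the separated molecules, by 0.1 kcal/mol, which counts as about the same. For acetonitrile, going from the gas phase to the SMD (solvation model based on density) continuum model of acetonitrile at B3LYP-D3(BJ)/def2-SVP, in electronic energy, moves the barrier, counted from the separated molecules, by 0.4 kcal/mol, which counts as about the same.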